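`C[N:9]=[N+:5]=[N-:6].CC[C:7](C)=[CH2:4]`

Five atoms carry all the change at the saddle point: N9, N5 and N6 of `C[N:9]=[N+:5]=[N-:6]`, and C4 and C7 of `[CH2:4]=[C:7](C)CC`. These reacting atoms form a ring of five at the transition state.

What do the drawn structures ask for? N9 bears the methyl group at one end of the three-nitrogen chain, and N6 is the other end. C4 is the methylene end of the alkene, while C7 bears a methyl and an ethyl group. In the labelled reaction `C[N:9]=[N+:5]=[N-:6].CC[C:7](C)=[CH2:4]>>CC[C@:7]1(C)[N:6]=[N:5][N:9](C)[CH2:4]1` the bond N9-C4 forms and the bond N6-C7 forms. Inside the alkene, C4-C7 drops to a single bond. Inside the chain, N9-N5 drops to a single bond. The outcome is `CC[C@@:7]1(C)[CH2:4][N:9](C)[N:5]=[N:6]1`, in which C7 has become a stereocentre.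

Where do the geometries come from? The saddle point and the minima on both sides were optimised at B3LYP-D3(BJ)/def2-SVP, and every other level named below is a single point on those geometries.

How high is the barrier, and how does the number differ from level to level on this one saddle point? A convention is needed before any energy: what follows is electronic energy at B3LYP-D3(BJ)/def2-SVP in the gas phase wherever nothing else is named, with each barrier counted from the separated molecules. The climb to the saddle point comes out as a barrier in electronic energy above the separated molecules at B3LYP-D3(BJ)/def2-SVP in the gas phase that comes to 15.6 kcal/mol.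

What does the other level with the same basis set and the same dispersion term give? The single points yield a barrier in electronic energy above the separated molecules at PBE0-D3(BJ)/def2-SVP//B3LYP-D3(BJ)/def2-SVP in the gas phase that comes to 15.6 kcal/mol.

Which numbers belong to the two levels that share one functional name and differ in basis set? One of them gives a barrier in electronic energy above the separated molecules at M06-2X/6-31G(d)//B3LYP-D3(BJ)/def2-SVP in the gas phase that comes to 18.9 kcal/mol. With the other, the calculation finds a barrier in electronic energy above the separated molecules at M06-2X/6-311+G(d,p)//B3LYP-D3(BJ)/def2-SVP in the gas phase that comes to 20.6 kcal/mol.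

What remains are the two range-separated levels. For one, the result is a barrier in electronic energy above the separated molecules at ωB97X-D/def2-SVP//B3LYP-D3(BJ)/def2-SVP in the gas phase that comes to 19.7 kcal/mol. For the other, it is a barrier in electronic energy above the separated molecules at ωB97M-V/def2-TZVP//B3LYP-D3(BJ)/def2-SVP in the gas phase that comes to 21.8 kcal/mol.

How is each of these placed against the level of the geometries? The same order of levels serves again. In electronic energy in the gas phase, the change from B3LYP-D3(BJ)/def2-SVP to PBE0-D3(BJ)/def2-SVP//B3LYP-D3(BJ)/def2-SVP moves the barrier, counted from the separated molecules, by 0.0 kcal/mol, which counts as about the same.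

Next come the two levels with the shared functional name. In electronic energy in the gas phase, the change from B3LYP-D3(BJ)/def2-SVP to M06-2X/6-31G(d)//B3LYP-D3(BJ)/def2-SVP raises the barrier, counted from the separated molecules, by 3.3 kcal/mol. In electronic energy in the gas phase, the change from B3LYP-D3(BJ)/def2-SVP to M06-2X/6-311+G(d,p)//B3LYP-D3(BJ)/def2-SVP raises the barrier, counted from the separated molecules, by 5.0 kcal/mol.

The two range-separated levels close the series. In electronic energy in the gas phase, the change from B3LYP-D3(BJ)/def2-SVP to ωB97X-D/def2-SVP//B3LYP-D3(BJ)/def2-SVP raises the barrier, counted from the separated molecules, by 4.1 kcal/mol. In electronic energy in the gas phase, the change from B3LYP-D3(BJ)/def2-SVP to ωB97M-V/def2-TZVP//B3LYP-D3(BJ)/def2-SVP raises the barrier, counted from the separated molecules, by 6.2 kcal/mol.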